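`[Cl:8][C:4][Cl:5].COC(=O)[C:3]#[C:7]C(F)(F)F`

Let us begin with what sits on the board. C4 carries two chlorine atoms, Cl5 and Cl8, and no other substituent. The alkyne beside it has C3 joined to C7 by a triple bond. C3 bears the ester group, a methyl ester whose carbonyl carbon stands right next to C3. C7 bears the trifluoromethyl group, with its three fluorines on the carbon attached to C7. The two alkyne carbons carry different groups, and we keep them apart by label from here on. The reaction as drawn, with those labels, is `[Cl:8][C:4][Cl:5].COC(=O)[C:3]#[C:7]C(F)(F)F>>COC(=O)[C:3]1=[C:7](C(F)(F)F)[C@:4]1([Cl:8])[Cl:5]`.

The step drawn here, read from left to right, is an addition of a singlet carbene to an alkyne (a cyclopropene forms).

Reading the right-hand side, C4 now holds C3 and C7 as well as both chlorines. C4-C3 forms, C4-C7 forms, and C3-C7 goes from the triple bond on the left to the double bond on the right. The ester group stays on C3 and the trifluoromethyl group stays on C7. The drawn product holds a three-membered ring.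

What would one expect from these structures alone? The forecaster pictured C4 with an empty orbital and a filled lone pair. It reasoned that the empty orbital would take electron density from the alkyne, and that the lone pair would give some back. It argued that two bonds forming to one carbon should make a single motion through one transition state. Then the forecaster reasoned that the ester and trifluoromethyl groups would pull electron density from the triple bond. It thought that the chlorines should temper C4 as an electrophile. The forecaster concluded that a tempered electrophile meeting a poor nucleophile would face a barrier above that of an electron-rich alkene. The forecaster reasoned that the ester group could take up developing negative charge at C3. It expected C4-C7 to form slightly ahead of C4-C3, with C3 trailing. It judged the step exothermic, so the transition state should sit early with both forming bonds still long.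

Now we walk the path itself, and two conventions go on the board beforehand. Energies are given in electronic energy at B3LYP-D3(BJ)/def2-SVP in the gas phase, unless something else is named, and a barrier is counted from the complex of the two partners. The bond orders are of Wiberg's kind, in the IAO basis.

We start with C4 and its two distances, to C3 and to C7. 2% into the stretch of the path in which the bonds change, the electronic energy at B3LYP-D3(BJ)/def2-SVP in the gas phase stands at 0.8 kcal/mol above the complex of the two partners; C4-C3 is 2.91 Å long (bond order 0.06), C4-C7 is 2.57 Å long (0.08).

Next we look for the top of the climb, and we ask where it lies. The transition state lies at 15% of the stretch of the path in which the bonds change. How high does it stand? The calculation gives a barrier of 1.2 kcal/mol in electronic energy above the complex of the two partners at B3LYP-D3(BJ)/def2-SVP in the gas phase. Beside it stands a barrier of 3.5 kcal/mol in electronic energy above the complex of the two partners at ωB97M-V/def2-TZVP//B3LYP-D3(BJ)/def2-SVP in the gas phase. On the height, the blind forecast of 15.0 kcal/mol for the barrier in electronic energy above the complex of the two partners at B3LYP-D3(BJ)/def2-SVP in the gas phase came out 13.8 kcal/mol too high. The blind forecast that the transition state would be early holds: judged by how far the bond changes have come, the transition state is early.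

What about the two new bonds at that saddle point? At the transition state, C4-C7 and C4-C3 are about equally far along. Turning to their sequence, the blind forecast that C4-C7 would change before C4-C3 along the path has the numbers leaning its way: the lengths and bond orders at the two places we mark put C4-C7 ahead, though not by enough on every measure for a firm call. As for the shape of the whole path, the forecast that the path would run in one stage holds: the path has a single stage.

Now we go back to C4 and its two distances, at the last place we mark on the board. 98% into the stretch of the path in which the bonds change, the electronic energy at B3LYP-D3(BJ)/def2-SVP in the gas phase stands at 52.0 kcal/mol below the complex of the two partners; C4-C3 is 1.64 Å long (bond order 0.83), C4-C7 is 1.43 Å long (1.02). At 98% of that stretch the path is not yet at its end: the energy there lies 13.7 kcal/mol above the minimum at the product end of the path. We finish with a reaction energy in electronic energy between the minima at the two ends of the path at B3LYP-D3(BJ)/def2-SVP in the gas phase that comes to -65.7 kcal/mol.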